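`C[SiH:4](C)[O:3]/[CH:6]=[CH:5]\[CH:8]=[N:2]\c1ccc(Br)cc1`

A: On seeing the structures, the forecaster thought of Si4 on O3 and of N2 at the other end of the same chain.

B: Let me see the step as drawn.

A: As drawn: `C[SiH:4](C)[O:3]/[CH:6]=[CH:5]\[CH:8]=[N:2]\c1ccc(Br)cc1>>C[SiH:4](C)[N:2](c1ccc(Br)cc1)/[CH:8]=[CH:5]\[CH:6]=[O:3]`. The step drawn here, read from left to right, is a 1,5-shift of a silyl group from oxygen to nitrogen.

B: Read the atoms off for me, and then the bonds that must change.

A: O3 sits on C6, C6 is double-bonded to C5, C5 is joined to C8, and C8 is double-bonded to N2. Si4 carries two methyl groups and a hydrogen, and N2 carries the aryl ring with its bromine. N2-Si4 forms and O3-Si4 breaks. Along the chain, C6-O3 rises to a double bond, C5-C6 drops to a single bond, C8-C5 rises to a double bond and N2-C8 drops to a single bond.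

B: What picture of the passage did the forecaster draw from that?

A: The forecaster pictured five neighbours around Si4 at the top of the climb. It pictured O3 and N2 in the axial sites. The forecaster reasoned that the drawn cis geometry would keep the lone pair of N2 near Si4 at small cost.

B: And the height of the climb?

A: The forecaster argued that silicon would expand its coordination readily. It reasoned that the strong silicon-oxygen bond would have to stretch a good deal before the silicon-nitrogen bond could compensate. The bromine on the aryl ring was thought to weaken the donor power of N2 and to raise the barrier somewhat. The forecaster guessed a figure for the barrier on these lines.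

B: And the look of the transition state?

A: The forecaster judged the silicon-oxygen bond of the reactant to be stronger than the silicon-nitrogen bond formed, and it reasoned that the step would be uphill. It inferred that an uphill step should have a late transition state, shifted toward the product. It expected N2-Si4 to be fairly well formed there, and it expected O3-Si4 to be considerably stretched. The forecaster guessed a length for each of these two bonds.

B: Then the calculation. How high is the climb?

A: For this step, energies are given in electronic energy at ωB97X-D/def2-SVP//B3LYP-D3(BJ)/def2-SVP in the gas phase, unless something else is named, and a barrier is counted from the reactant at its lowest located minimum. The calculation gives a 7.2 kcal/mol barrier in electronic energy above the reactant at its lowest located minimum at ωB97X-D/def2-SVP//B3LYP-D3(BJ)/def2-SVP in the gas phase. The blind forecast of 22.0 kcal/mol for the barrier in electronic energy above the reactant at its lowest located minimum at ωB97X-D/def2-SVP//B3LYP-D3(BJ)/def2-SVP in the gas phase was 14.8 kcal/mol too high.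

B: Now the bond that forms, at the top of the climb.

A: The optimised transition state has N2-Si4 measuring 2.08 Å at the transition state. The forecast of 1.98 Å for N2-Si4 was 0.10 Å too short, which counts as a hit. The path ends with N2-Si4 measuring 1.84 Å at the product end of the path.

B: And the bond that breaks?

A: The path opens with O3-Si4 measuring 1.72 Å at the reactant end of the path. The saddle point has O3-Si4 measuring 1.89 Å at the transition state. The forecast of 2.10 Å for O3-Si4 was 0.21 Å too long.

B: Lengths are one measure. What is the other?

A: For the electronic side, the bond orders are of Wiberg's kind, in the IAO basis and the charges are IAO charges, at B3LYP-D3(BJ)/def2-SVP. The two bonds to silicon stand with N2-Si4 with a bond order of 0.47 at the transition state and O3-Si4 with a bond order of 0.47. At the oxygen end of the chain we find C6-O3 with a bond order of 1.37 next to C5-C6 with a bond order of 1.46. At the nitrogen end we find C8-C5 with a bond order of 1.30 next to N2-C8 with a bond order of 1.55.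

B: And the charges on Si4, O3 and N2?

A: Start with Si4 with a charge of 1.15 e at the reactant end of the path, O3 with a charge of -0.53 e and N2 with a charge of -0.28 e. Then come Si4 with a charge of 1.07 e at the transition state, O3 with a charge of -0.48 e and N2 with a charge of -0.28 e.

B: Where on the path does that put the saddle point?

A: N2-Si4 has covered 61% of the way to its product bond order, and O3-Si4 has covered 38% of the way to its product bond order. On average the two forming and breaking bonds stand at 49% of their change in bond order, with a synchronicity of 0.76 at the transition state. The blind forecast that the transition state would be late does not hold: this is a central transition state.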